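`CN(C)C(=O)[CH:6]=[N+:3]=[N-:8].CO[C:9]#[CH:4]>>CO[C:9]1=[CH:4][N:8]=[N:3][C@@H:6]1C(=O)N(C)C`

`COC(=O)[CH:6]=[N+:3]=[N-:8].CO[C:9]#[CH:4]>>COC(=O)[C@@H:6]1[N:3]=[N:8][CH:4]=[C:9]1OC`

Each of the two reactions drawn here, read from left to right, is a 1,3-dipolar cycloaddition of a diazo compound to an alkyne.

The two structures differ in one group on C6: the dimethylcarbamoyl member carries a dimethylcarbamoyl group there, the methoxycarbonyl member a methoxycarbonyl group. Each group is joined to C6 through its carbonyl carbon, which bears a dimethylamino nitrogen in the dimethylcarbamoyl member and a methoxy oxygen in the methoxycarbonyl member. C6 gains a new bond in the reaction, and the changed group sits directly on that atom. In both members the diazo unit runs from C6, which also holds one hydrogen, through N3, with a formal positive charge, to the terminal N8, with a formal negative charge. The partner in both is methoxyacetylene, a terminal alkyne whose C9 bears the methoxy group and whose C4 bears hydrogen. Two bonds form, C6-C9 and N8-C4, and no bond breaks outright. C6-N3 drops to a single bond, and C9-C4 goes from triple to double. Each product is a neutral five-membered ring of C6, N3, N8, C4 and C9, with double bonds between N3 and N8 and between C4 and C9. Its C6 is a ring carbon bearing hydrogen and the changed group, bonded to C9, which keeps the methoxy group.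

Gaps of 1.0 kcal/mol or less are left uncalled; the two barriers have the same kind of zero: the separated molecules; no structure is optimised anew for either level: the geometries are those of B3LYP-D3(BJ)/def2-SVP; the numbers compared are electronic energies in the gas phase.

The dimethylcarbamoyl member's barrier stands at 13.2 kcal/mol and the methoxycarbonyl member's at 15.3 kcal/mol at B3LYP-D3(BJ)/def2-SVP; the dimethylcarbamoyl member's is the lower by 2.1 kcal/mol.

At ωB97M-V/def2-TZVP one finds a barrier of 17.4 kcal/mol for the dimethylcarbamoyl member and of 19.0 kcal/mol for the methoxycarbonyl member: the dimethylcarbamoyl member has the lower barrier, by 1.6 kcal/mol.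

Between B3LYP-D3(BJ)/def2-SVP and ωB97M-V/def2-TZVP the two barriers move by +4.2 kcal/mol (the dimethylcarbamoyl member) and +3.7 kcal/mol (the methoxycarbonyl member); with its sign, as the methoxycarbonyl member's barrier less the dimethylcarbamoyl member's, the gap reads +2.1 kcal/mol and then +1.6 kcal/mol: a move of 0.5 kcal/mol.

Over 407 counted pairs, made of 380 reactions of this class, the same change of level moves a barrier by 3.6 kcal/mol in the median and a pair's gap by 0.4 kcal/mol, sizes without sign; eight of ten gaps move by 1.1 kcal/mol or less; of the 282 pairs whose gap is called at B3LYP-D3(BJ)/def2-SVP, the order at ωB97M-V/def2-TZVP is the same in 258, the reverse in 5 and too close to call in 19; this pair is among those counted.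

Where a further pair of the class comes in, take the gap at B3LYP-D3(BJ)/def2-SVP as the estimate of the gap at ωB97M-V/def2-TZVP, usually to within 1.1 kcal/mol; the barriers themselves move at least twice as far: 3.6 kcal/mol in the median against 0.4 kcal/mol; the 1.1 kcal/mol comes from the spread of the gaps' moves and says nothing of the error of either level.

Here the gap moves by 0.5 kcal/mol, which is within the allowance of 1.1 kcal/mol; the dimethylcarbamoyl member has the lower barrier at B3LYP-D3(BJ)/def2-SVP and at ωB97M-V/def2-TZVP alike: the order holds.

How often such an estimate holds was counted on some computed cases of the class; for further cases it may hold less often.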